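Start at the reactant end of the path, where every bond still stands as drawn: `N#Cc1ccc([C:7]2=[CH:8][CH2:6][O:5][S@:4](=O)[CH2:1]2)cc1>>N#Cc1ccc([C:7]([CH:8]=[CH2:6])=[CH2:1])cc1.O=[S:4]=[O:5]`.

The step drawn here, read from left to right, is a retro-hetero-Diels-Alder loss of sulfur dioxide from a sultine to a diene.

Notes for later, atom by atom. The reactant `N#Cc1ccc([C:7]2=[CH:8][CH2:6][O:5][S@:4](=O)[CH2:1]2)cc1` is the sultine. Its ring as drawn has six members, and walking round it goes C7, C8, C6, O5, S4, C1, then back to C7. C7 and C8 share the one carbon-carbon double bond of that ring. C6 is a methylene group joined to C8 and O5. C1 is a methylene group joined to S4 and C7. S4 is the sulfur atom: it is bonded to O5 and C1 and carries a second oxygen outside the ring, doubly bonded and unlabelled, and the drawing gives S4 a defined configuration.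

Now what stands on the reacting atoms. C7 bears a para-cyanophenyl group, the one substituent on the ring carbons, with the cyano group para to the point where the benzene ring joins C7. C8 carries a single hydrogen. C1 and C6 carry two hydrogens each and nothing else.

On the product side there are two molecules. The diene `[CH2:6]=[CH:8][C:7](=[CH2:1])c1ccc(C#N)cc1` is a chain of four carbons, C1, C7, C8, C6, with methylene ends at C1 and C6 and the para-cyanophenyl group still on C7. The other molecule is sulfur dioxide, `O=[S:4]=[O:5]`, made of S4, O5 and the oxygen that was outside the ring.

Bookkeeping of the bonds: two bonds break, C1-S4 and C6-O5, and these two cuts are what release the sulfur fragment from the carbon chain. The remaining changes are changes of order between atoms that are already bonded. C1-C7 rises to a double bond. C8-C6 rises to a double bond. O5-S4 rises to a double bond. C7-C8 drops to a single bond. That makes six bonds to keep an eye on, and all six lie between neighbours among C1, C7, C8, C6, O5 and S4. At the saddle point these reacting atoms form a ring of six atoms, and the shape is endo.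

Energies are electronic, at B3LYP-D3(BJ)/def2-SVP in the gas phase, counted from the minimum at the reactant end of the path; how far a bond has come means the share made of its change in Wiberg bond order between the path's two ends.

The step has a barrier of 19.0 kcal/mol and a reaction energy of +9.7 kcal/mol.

The saddle point has C1-S4 at 2.22 Å (bond order 0.44) and C6-O5 at 2.01 Å (bond order 0.37).

The 85 steps of its class, computed alike, have a median of 55% for how far the two breaking bonds have come at the saddle point, and eight of ten lie between 52% and 57%; here it is 58% on the mean: this step lies at the upper edge of that span, within a point of its end.

Halved at the median of their reaction energies, +7.3 kcal/mol, these steps show a median of 54% at the saddle points of the less uphill half and of 57% in the other half: in this class the bonds have come less far at the saddle points of the less uphill steps; this step is of the more uphill half.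

Three classes, computed alike and ordered by their median reaction energies, each with that median and, behind it, the median of how far the bonds have come at its saddle points: a 1,5-electrocyclisation of a C-vinyl azomethine ylide, 95 steps: -40.9 kcal/mol, 31%; a 4 pi electrocyclic ring closure of a pentadienyl cation, 180 steps: -21.1 kcal/mol, 29%; this step's class, 85 steps: +7.3 kcal/mol, 55%.

A next step of this step's class has 3 points to allow for around the class's median: eight of ten or more of its steps keep within that; less far the less uphill that next step is.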